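`O=[c:2]1[o:9][c:8](-c2ccc(-c3ccco3)s2)[n:4][s:5]1`

The bonds in question run between the labelled atoms C8, O9, S5 and C2 of this drawing: `O=[c:2]1[o:9][c:8](-c2ccc(-c3ccco3)s2)[n:4][s:5]1>>O=[C:2]=[O:9].c1coc(-c2ccc([C:8]#[N+:4][S-:5])s2)c1`. As drawn, from left to right, this step is a loss of carbon dioxide from a 1,3,4-oxathiazol-2-one to a nitrile sulfide.

Two bonds break, C8-O9 and S5-C2, and no pair of atoms that stands apart on the left is bonded on the right. The starting material is a single molecule built on a five-membered ring of two carbons, one oxygen, one nitrogen and one sulfur. In that ring C2 is bonded to O9 and S5, O9 to C8, C8 to N4, and N4 to S5. C2 also carries an unlabelled oxygen, drawn as a carbonyl group. C8 carries a thiophene ring, joined through a carbon next to the thiophene sulfur. The other carbon next to that sulfur bears a furan ring, joined through a carbon next to the furan oxygen. N4 and S5 carry no substituent.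

The right side holds two molecules. One is carbon dioxide, with C2 between O9 and the unlabelled oxygen. C2-O9 rises to a double bond. The other is the nitrile sulfide, an open chain of C8, N4 and S5 with the thiophene ring on C8. C8-N4 is drawn as a triple bond in it. N4 bears a formal positive charge, while S5 bears a formal negative charge and has N4 as its one partner.

Both levels are run on one set of geometries, from B3LYP-D3(BJ)/def2-SVP; all energies are electronic energies in the gas phase; each reaction energy is taken between the separate, relaxed molecules of the two sides. For this step the calculation gives a reaction energy of 13.3 kcal/mol at B3LYP-D3(BJ)/def2-SVP and of 22.1 kcal/mol at ωB97M-V/def2-TZVP: the reaction energy shifts by +8.8 kcal/mol. Within the class, over 261 counted steps, the median shift is +7.5 kcal/mol and eight of ten fall between +6.1 kcal/mol and +9.0 kcal/mol; this step is among those counted and lies inside that span. With a further step of this class in hand, add 7.5 kcal/mol to the value at B3LYP-D3(BJ)/def2-SVP, and the result estimates that step's reaction energy at ωB97M-V/def2-TZVP, with a margin of 1.5 kcal/mol, as far as that span reaches from the median; what the margin covers is the shift's spread among the counted steps, not the error of either level. For this step the rule yields 13.3 kcal/mol plus 7.5 kcal/mol, that is 20.8 kcal/mol; the value computed at ωB97M-V/def2-TZVP is 22.1 kcal/mol; the difference, 1.3 kcal/mol, is inside the margin.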